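`CC1(CC#N)C[C:2](=[O+:5][O-:8])C1`

Start with the groups at the reacting atoms: a ring carbon, C2, bears a chain of two oxygens, O5 and then O8, as you can see in this reaction: `CC1(CC#N)C[C:2](=[O+:5][O-:8])C1>>CC1(CC#N)C[C:2]2(C1)[O:5][O:8]2`. As drawn, from left to right, this step is a closure of a carbonyl oxide to a dioxirane. What is the molecule on the left? It is a cyclobutane with a carbonyl oxide on one ring carbon, and the ring carbon opposite bears a methyl group and a cyanomethyl group. How is the carbonyl oxide drawn? C2 has a double bond to O5, and O8 is the terminal oxygen. O5 carries a formal positive charge and O8 a formal negative charge, which leaves the molecule neutral overall. C2 carries no hydrogen. And what is the molecule on the right? It is a spiro compound: a ring of three atoms, two of them oxygens, shares its carbon with the cyclobutane. Which bond is new? C2-O8 forms, and it is the one new bond of the step. Which bond changes on the way across? C2-O5 drops to a single bond. What do you count at the atoms themselves? C2 has three bonded neighbours on the left and four on the right, and O8 has one on the left and two on the right. Neither O5 nor O8 carries a formal charge in the product.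

Throughout this class one molecule becomes another; each reaction energy is the difference between the reactant and the product, each at its lowest located minimum: what the product side has, less what the reactant side has; everything here is at B3LYP-D3(BJ)/def2-SVP in the gas phase, the geometries and harmonic frequencies too; each species counts as an ideal gas at 1 atm, 298.15 K; what is called the entropy term is minus the temperature times the change of entropy: plus where entropy is lost, minus where it is gained. This step has an electronic reaction energy of -22.0 kcal/mol; in free energy it stands at -20.6 kcal/mol: a correction of +1.4 kcal/mol. As many molecules come out as went in, so free motion is neither won nor lost to speak of: the entropy term alone comes to +1.0 kcal/mol; zero-point energy and thermal enthalpy make up the other +0.4 kcal/mol of the correction. Class aside, over 17,607 computed steps in which one molecule becomes another, none larger than 26 non-hydrogen atoms, the corrections centre on a median of +0.1 kcal/mol, with four in five between -1.6 kcal/mol and +3.1 kcal/mol; without a class to go by, the rule by the count of molecules gives the estimate: the electronic reaction energy itself, with a margin of 3.0 kcal/mol. The 32 steps counted for this class have their median correction at +1.1 kcal/mol, and four in five of the corrections lie between +0.3 kcal/mol and +1.6 kcal/mol; this step's own correction lies inside that range. On a further step of the class the estimate of the reaction energy in free energy is its electronic reaction energy plus 1.1 kcal/mol, with a margin of 0.8 kcal/mol, the greatest distance from the median inside that range; at least four in five of the counted steps lie within it; both margins are on the correction between the two kinds of energy, neither on the level's own error; this class's margin exceeds half of its median correction (0.8 kcal/mol against 1.1 kcal/mol): four in five counted steps are corrected the same way, by anything from +0.3 kcal/mol to +1.6 kcal/mol, so the class's rule gives the sign rather than the amount. On this step the rule by the count of molecules adds nothing: -22.0 kcal/mol against -20.6 kcal/mol computed, 1.4 kcal/mol apart, inside the count's margin of 3.0 kcal/mol. Worked with the class's median, -22.0 kcal/mol plus 1.1 kcal/mol comes to -20.9 kcal/mol, which lies 0.3 kcal/mol from the computed -20.6 kcal/mol, inside the class's margin of 0.8 kcal/mol; here the class's rule comes nearer.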